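Two bonds change as drawn in `CC(C)=CCc1c2oc(C(C)C)cc(=O)c2c(O)c[c:3]1[O-:2].[CH3:1][Br:6]>>CC(C)=CCc1c2oc(C(C)C)cc(=O)c2c(O)c[c:3]1[O:2][CH3:1].[Br-:6]`: O2-C1 forms and C1-Br6 breaks. In the reactants O2 carries the negative charge and is bonded to the ring carbon C3, while C1 is the methyl carbon of the bromomethane, bonded to Br6 and three hydrogens. In the products O2 joins C3 to C1 in a methoxy group, and Br6 stands alone as bromide. The hydroxyl group, the ring carbonyl and the side chain with its carbon-carbon double bond appear on both sides as drawn.

The step drawn here, read from left to right, is a displacement of halide from an alkyl halide by an aryloxide.

The saddle point between these two sides can be quoted as several different numbers, all correct. How high is it in bare electronic energy? Where does it stand once the vibrations enter through free energy? And what does the choice of standard state do to that figure?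

Here, energies are given in electronic energy from OrbMol v2 in the gas phase and a barrier is counted from the separated molecules, unless something else is named. The level is a learned one: OrbMol v2, a neural network potential that copies ωB97M-V/def2-TZVPD; only one starting conformer was followed. The calculation finds a barrier of 5.8 kcal/mol, in electronic energy for this step.

In the treatment of low modes after Grimme, each vibration's entropy lies between that of a harmonic oscillator and that of a free rotor, closer to the rotor the softer the vibration, while zero-point energy and enthalpy stay harmonic. The same saddle point then carries a barrier of 17.7 kcal/mol, in free energy (low modes after Grimme, 1 atm). Free energy (low modes after Grimme, 1 atm) in place of electronic energy raises the barrier by 11.9 kcal/mol.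

The standard state is the remaining choice. With the other standard state, this step has a barrier of 15.8 kcal/mol, in free energy (low modes after Grimme, 1 M). Free energy (low modes after Grimme, 1 M) in place of electronic energy raises the barrier by 10.0 kcal/mol.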